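`[CH:1]#[N+:7][O-:4].C[C:3](C)=[N:9]C(F)(F)F>>C[C:3]1(C)[O:4][N:7]=[CH:1][N:9]1C(F)(F)F`

`FC(F)(F)[C:1]#[N+:7][O-:4].C[C:3](C)=[N:9]C(F)(F)F>>C[C:3]1(C)[O:4][N:7]=[C:1](C(F)(F)F)[N:9]1C(F)(F)F`

The two reactions drawn here belong to one class: read from left to right, each is a 1,3-dipolar cycloaddition of a nitrile oxide to an imine.

The single change between the two structures lies on C1 of the nitrile oxide: the hydrogen member carries a hydrogen atom there, and the trifluoromethyl member carries a trifluoromethyl group. In each member, the nitrile oxide is a linear chain of C1, N7 and O4, drawn with a triple bond from C1 to N7, a formal positive charge on N7 and a formal negative charge on O4. The partner is the same imine in both members. Its C3 bears two methyl groups and is double-bonded to N9, and N9 bears a trifluoromethyl group, which is present in both members and is untouched by the change.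

The account of the bonds is common to the two members. Two bonds form: C1-N9 joins the carbon end of the nitrile oxide to the imine nitrogen, and O4-C3 joins its oxygen end to the imine carbon. N9-C3 drops to a single bond, and C1-N7 is drawn as a double bond in the product. The varied group therefore sits directly on an atom that gains a bond, one of the two atoms of C1-N9.

Each product is a neutral five-membered ring of C3, O4, N7, C1 and N9, with the two methyl groups on C3. The ring keeps the varied group on C1, adjacent to N9 and its trifluoromethyl group.

One set of geometries, from B3LYP-D3(BJ)/def2-SVP, serves both levels; all barriers here are electronic energies in the gas phase; a gap is called only where it is larger than 1.0 kcal/mol; the zero of both barriers is the separated molecules.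

At M06-2X/def2-TZVP, the hydrogen member has a barrier of 15.2 kcal/mol and the trifluoromethyl member one of 13.5 kcal/mol; between the two lies a gap of 1.7 kcal/mol, the trifluoromethyl member being the lower.

At ωB97M-V/def2-TZVP the calculation gives 12.8 kcal/mol for the hydrogen member and 11.1 kcal/mol for the trifluoromethyl member, a gap of 1.7 kcal/mol with the trifluoromethyl member as the lower.

The barriers move by -2.4 kcal/mol for the hydrogen member and by -2.4 kcal/mol for the trifluoromethyl member between M06-2X/def2-TZVP and ωB97M-V/def2-TZVP: taken as the trifluoromethyl member's barrier less the hydrogen member's, the gap is -1.7 kcal/mol before the change and after, the same to the tenth.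

With 79 pairs of 66 reactions of this class counted, barriers move by 2.6 kcal/mol in the median, gaps by 0.7 kcal/mol, each taken without its sign; in eight of ten pairs the gap moves by 1.0 kcal/mol at most; counted over the 63 pairs whose gap is called at M06-2X/def2-TZVP: the same order at ωB97M-V/def2-TZVP in 55, the other order in none, too close to call in 8; this pair is among those counted.

Turning to a further pair of the class, the gap at ωB97M-V/def2-TZVP is estimated as the gap at M06-2X/def2-TZVP, plus or minus 1.0 kcal/mol in eight cases of ten; a single barrier is another matter: its median move, 2.6 kcal/mol, is at least twice the gap's, 0.7 kcal/mol; how true either level is lies outside these numbers.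

Here the gap moves by 0.0 kcal/mol, which is within the allowance of 1.0 kcal/mol; the pair's order holds: the trifluoromethyl member has the lower barrier at M06-2X/def2-TZVP and at ωB97M-V/def2-TZVP.

How often such an estimate holds was counted on some computed cases of the class; for further cases it may hold less often.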